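`[Pd+:7](<-[OH:4][B-:6]([OH:2])(O)[c:3]1sccc1)([c:5]1cccnc1[C@H]1C([N+](=O)[O-])=C(C)N=C(/C1=C(\[OH:1])OCCc1ccccc1)C)<-[P:8](c1ccccc1)(C)C>>[Pd:7]([c:5]1cccnc1[C@H]1C([N+](=O)[O-])=C(N=C(/C1=C(/OCCc1ccccc1)[OH:1])C)C)(<-[P:8](C)(C)c1ccccc1)([c:3]1cccs1)<-[OH:4][B:6]([OH:2])O`

From the phenyl end of the drawing, an ethylene chain leads through an oxygen to an exocyclic alkene carbon, which also holds the hydroxyl carrying H1. The other alkene carbon sits in a dihydropyridine ring with nitro and methyl groups, and the stereogenic carbon of that ring joins a pyridine whose C5 is bonded to Pd7. The metal also holds P8 and O4, and O4 leads on to B6, which carries O2, a further hydroxyl and a thienyl ring. P8 belongs to dimethylphenylphosphine. The step is the transmetalation of an aryl boronate to palladium. At the start C3 is bound to B6 and already reaches the fourth site on Pd7. This is one step of the cycle, from a complex treated as formed. Pd7-C3 forms and C3-B6 breaks. Both energies and geometries were computed with a neural network potential, OrbMol v2.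

The forecaster took palladium for a cationic centre and boron for an electron-rich borate tethered through O4, and judged that little reorganisation was needed and that no ligand had to leave. The thienyl ring seemed a good migrating group, able to donate its ring electrons to the metal while the anionic borate pushed it out. The forecaster therefore looked for a small barrier, paid mostly in bending at C3 and in strain in the ring through Pd7, O4, B6 and C3, with the phosphine opposite C3 holding the forming bond back a little. The loss of charge separation, ending in a neutral diorganopalladium with neutral boric acid held through O4, was read as strongly downhill in the gas phase, even with O4 left a weak donor opposite C5. An exothermic step with a small barrier then pointed the forecaster to an early saddle point, with the forming bond not far from its final length and C3-B6 only partly stretched.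

Energies are gas-phase electronic energy, counted from the starting minimum. The path crosses a saddle point 19.6 kcal/mol above the start. One initial conformer stands behind the barrier. The guess for the barrier, 7.0 kcal/mol, turned out 12.6 kcal/mol too low. The end lies 4.8 kcal/mol above the start, which leaves 14.8 kcal/mol for the reverse step. For the end minus the start the guess came to -20.0 kcal/mol, 24.8 kcal/mol too low. The potential imitates ωB97M-V/def2-TZVPD. Around Pd7, C3 faces P8 and O4 faces C5 at the top of the barrier. Pd7-C3 stands at 2.18 Å at the top of the barrier, against 2.40 Å in the starting form and 2.06 Å in the final form. For the forming bond at the transition state the guess stood at 2.25 Å, 0.07 Å too long. C3-B6 is 1.64 Å in the starting form and 1.98 Å at the top of the barrier. For the breaking bond at the saddle point the forecast came to 1.85 Å, 0.13 Å too short. The total of the angles between the oxygens at B6 is 329° in the starting form, 342° at the top of the barrier and 360° in the final form. Pd7-O4 is 2.17 Å in the starting form and 2.19 Å at the top of the barrier, and Pd7-C5 moves from 1.98 Å through 1.99 Å at the top of the barrier to 1.98 Å. The angle C5-Pd7-C3 goes from 106° through 97° at the top of the barrier to 88°, while in the starting form the angle C5-Pd7-O4 is 171°, at the top of the barrier 172°, in the final form 169°. The contact H1···O2 is 1.6 Å in the starting form, 5.0 Å at the top of the barrier and 5.7 Å in the final form.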